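What does a reader need to know before any number can be trusted? To begin with, what was thought before the numbers existed. On seeing `[CH2:7]=[CH:2][C@H:1]([O:3][C:9](=[CH2:8])OC)C(=O)NC` and its product `CNC(=O)/[CH:1]=[CH:2]/[CH2:7][CH2:8][C:9](=[O:3])OC`, the forecaster thought of a rearrangement that should pass through a cyclic array without any intermediate. The drawn structures carry the rest of the bookkeeping. O3-C1 breaks. C8-C7 forms. C1-C2 rises to a double bond, and C2-C7 drops to a single bond. C9-O3 rises to a double bond, and C8-C9 drops to a single bond. The path in question passes through a ring of six reacting atoms, in a boat shape, with the amide carbonyl in the s-cis arrangement relative to the developing C1-C2 double bond.

How did the forecaster arrive at a barrier? The forecaster reasoned that the second alkoxy group on C9 would push density toward the new carbon-carbon bond and should bring the barrier down from that of an unsubstituted parent. The forecaster argued that the amide carbonyl on C1 would steady whatever character develops there as the oxygen leaves. Against this, it reasoned that the boat would cost something that a chair avoids, and that the s-cis arrangement would add to that cost. The forecaster concluded that the help and the cost would roughly cancel.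

What of the geometry? The forecaster pictured a somewhat dissociative saddle point, in which the breaking bond would already be stretched beyond a normal single bond. It thought that the forming bond would still be long, and that the alkoxy group on C9 should make it especially so. The forecaster judged that breaking would stand near its midpoint and that forming would stand somewhat short of that. The forecaster concluded that the transition state should be central.

Which question comes ahead of the energy? The distances, for they can be read from the optimised structure alone. The breaking bond starts with O3-C1 measuring 1.42 Å at the reactant end of the path, and the saddle point has O3-C1 measuring 1.88 Å at the transition state. On this distance, the forecast of 2.05 Å for O3-C1 came out 0.17 Å too long. The other contact must end as a carbon-carbon single bond, with C8-C7 measuring 1.55 Å at the product end of the path. How close have the two carbon atoms come at the top of the path? The optimised saddle point shows C8-C7 measuring 2.72 Å at the transition state. The forecast of 2.35 Å for C8-C7 came out 0.37 Å too short.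

How high is the climb? A number of that kind needs its convention stated beforehand: the level is ωB97M-V/def2-TZVP//B3LYP-D3(BJ)/def2-SVP in the gas phase and the energies are given in electronic energy with zero-point energy, unless something else is named; a barrier is counted from the reactant at its lowest located minimum. With that settled, the calculation finds a barrier of 25.6 kcal/mol in electronic energy with zero-point energy above the reactant at its lowest located minimum at ωB97M-V/def2-TZVP//B3LYP-D3(BJ)/def2-SVP in the gas phase. For the height, the blind forecast of 30.0 kcal/mol for the barrier in electronic energy with zero-point energy above the reactant at its lowest located minimum at ωB97M-V/def2-TZVP//B3LYP-D3(BJ)/def2-SVP in the gas phase came out 4.4 kcal/mol too high. The other side of the step is also worth knowing, and the computed value is a -36.0 kcal/mol reaction energy in electronic energy with zero-point energy between the separate, relaxed molecules of the two sides at ωB97M-V/def2-TZVP//B3LYP-D3(BJ)/def2-SVP in the gas phase.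

A distance alone does not say how much bonding is present. What measure is used for that? Here bond orders are Wiberg bond orders in the IAO basis and charges are IAO charges, at B3LYP-D3(BJ)/def2-SVP. By that measure the saddle point carries a bond order of 0.47 for O3-C1 at the transition state and a bond order of 0.18 for C8-C7. The four bonds that only change their order can be asked the same thing. On the side of the oxygen atom there are a bond order of 1.27 for C9-O3 and a bond order of 1.53 for C8-C9. On the allyl side there are a bond order of 1.26 for C1-C2 and a bond order of 1.68 for C2-C7.

How do these orders translate into progress? Set against the end points of the path, O3-C1 stands at 49% of its change in bond order, while C8-C7 stands at 18% of its change in bond order. As for the sequence of events, along the path C8-C7 lags behind O3-C1, and along the path the bonds change in one stage. One figure remains that speaks for the pair as a whole: on average the two forming and breaking bonds stand at 34% of their change in bond order at the transition state. Where, then, does the saddle point lie between its two ends? On its position, the blind forecast that the transition state would be central does not hold: the saddle point is early.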